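`CC[C:4](CC)=[O+:7][O-:2]`

Two ethyl groups sit on C4 of `CC[C:4](CC)=[O+:7][O-:2]`, and that carbon carries no hydrogen. C4 is doubly bonded to O7, which bears a formal positive charge, and O7 is singly bonded to the terminal oxygen O2, which bears a formal negative charge. The step as drawn is `CC[C:4](CC)=[O+:7][O-:2]>>CC[C:4]1(CC)[O:7][O:2]1`. As drawn, from left to right, this step is a closure of a carbonyl oxide to a dioxirane. The chain of C4, O7 and O2 holds three atoms, and its two ends, C4 and O2, are the atoms that join. C4-O2 forms as a new bond, and C4-O7 drops to a single bond. The product `CC[C:4]1(CC)[O:7][O:2]1` holds a new three-membered ring of C4, O7 and O2 and no formal charges: C4 now bears two ring oxygens, and O7 and O2 each bear two single bonds. On geometries from B3LYP-D3(BJ)/def2-SVP throughout: electronic energies in the gas phase, with barriers from the reactant at its lowest located minimum. 24.5 kcal/mol at B3LYP/def2-SVP, 24.2 kcal/mol at B3LYP-D3(BJ)/def2-SVP: this step's barrier moves by -0.3 kcal/mol between the two. The 32 steps of its class computed alike show 0.0 kcal/mol in the median for that change, eight of ten between -0.9 kcal/mol and +0.3 kcal/mol: this step lies inside that span. The class's median move is small, 0.0 kcal/mol, so it is the allowance that counts; on a next step computed alike the B3LYP/def2-SVP barrier and the class's median together estimate the barrier that B3LYP-D3(BJ)/def2-SVP would give, allowance 0.9 kcal/mol: for eight of ten or more of the counted steps the allowance was enough. With nothing added this step's barriers at B3LYP/def2-SVP and at B3LYP-D3(BJ)/def2-SVP lie 0.3 kcal/mol apart; the median puts the sum at 24.5 kcal/mol, a distance of 0.3 kcal/mol: within the allowance. This step belongs to the 32 steps counted.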